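The drawn reaction `C[B@H-:9](c1cccc(C#N)c1)[N+:5](C)=[CH2:2]>>C[B:9](c1cccc(C#N)c1)[N:5](C)[CH3:2]` places a methyl group, an aryl ring bearing a cyano group, and H9 on B9, which carries a formal negative charge. Its neighbour N5 carries a formal positive charge and holds a methyl group and the methylene end C2, joined to N5 by a double bond. On the right-hand side, the former H9 is bonded to C2 and both formal charges are gone.

As drawn, from left to right, this step is a hydride shift from boron to carbon in the Lewis adduct of a borane and an imine. The step starts from the Lewis adduct of the borane and the imine, and the B-N bond stays; the saddle point and the path are computed here for that adduct alone, in the gas phase.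

As drawn, the B9-H9 bond breaks and the new bond H9-C2 forms. In the same step, C2-N5 drops to a single bond. How high is the saddle point between the two ends? Does that height stay the same from one kind of energy to the next? And from which point is it counted?

The setting, unless another is named: electronic energy, ωB97M-V/def2-TZVP//B3LYP-D3(BJ)/def2-SVP, the gas phase, with a barrier measured from the reactant at its lowest located minimum. For this hydride shift, the calculation finds a barrier of 29.7 kcal/mol above the reactant at its lowest located minimum, in electronic energy at ωB97M-V/def2-TZVP//B3LYP-D3(BJ)/def2-SVP in the gas phase. The next kind of energy brings a barrier of 28.3 kcal/mol above the reactant at its lowest located minimum, in electronic energy with zero-point energy at ωB97M-V/def2-TZVP//B3LYP-D3(BJ)/def2-SVP in the gas phase. Then comes a barrier of 28.0 kcal/mol above the reactant at its lowest located minimum, in enthalpy at ωB97M-V/def2-TZVP//B3LYP-D3(BJ)/def2-SVP in the gas phase. The first free energy on the way shows a barrier of 29.1 kcal/mol above the reactant at its lowest located minimum, in free energy (harmonic, 1 atm) at ωB97M-V/def2-TZVP//B3LYP-D3(BJ)/def2-SVP in the gas phase. The treatment of low modes brings a barrier of 28.6 kcal/mol above the reactant at its lowest located minimum, in free energy (low modes after Grimme, 1 atm) at ωB97M-V/def2-TZVP//B3LYP-D3(BJ)/def2-SVP in the gas phase.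

For a dissolved species, the standard state of a free energy is the fixed concentration to which its value refers. On that footing, the harmonic treatment shows a barrier of 29.1 kcal/mol above the reactant at its lowest located minimum, in free energy (harmonic, 1 M) at ωB97M-V/def2-TZVP//B3LYP-D3(BJ)/def2-SVP in the gas phase. The treatment of low modes on the same footing shows a barrier of 28.6 kcal/mol above the reactant at its lowest located minimum, in free energy (low modes after Grimme, 1 M) at ωB97M-V/def2-TZVP//B3LYP-D3(BJ)/def2-SVP in the gas phase.

The count has a further starting point. The path begins at a minimum at its reactant end, a zero of its own. Counted from there, the adduct faces a barrier of 29.2 kcal/mol above the minimum at the reactant end of the path, in electronic energy at ωB97M-V/def2-TZVP//B3LYP-D3(BJ)/def2-SVP in the gas phase.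

Where does the step lead? Its product is `CB(c1cccc(C#N)c1)N(C)C`. The step has a reaction energy that comes to -31.7 kcal/mol between the minima at the two ends of the path, in electronic energy at B3LYP-D3(BJ)/def2-SVP in the gas phase. It also has a reaction energy that comes to -31.0 kcal/mol between the minima at the two ends of the path, in electronic energy at ωB97M-V/def2-TZVP//B3LYP-D3(BJ)/def2-SVP in the gas phase.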